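What can be read off the two structures before any number is asked for? The hydroxy member is `N/[C:2]([C:1](=O)[CH2:3]O)=[CH:9]/O` and the amino member is `N/[C:2]([C:1](=O)[CH2:3]N)=[CH:9]/O`. In both, C1 is a carbonyl carbon, C2 bears an amino group, and C9 bears a hydroxy group. C3 is a methylene carbon bonded to C1, and the one group that varies sits directly on it: a hydroxy group in one member, an amino group in the other. C3 is also the atom that changes partners. C3-C1 breaks and C3-C9 forms, and the four reacting carbons make a ring of four atoms at the saddle point. The products are `NC(=C=O)[C@H](O)CO` and `NCC(O)C(N)=C=O`. The change therefore stands on an atom that both gains and loses a bond.

What would one expect from that alone? The forecaster pictured a bridged arrangement in which the migrating carbon would carry some positive charge. It reasoned that the amino group should support that charge as the stronger donor of the two. The forecaster argued that the hydroxy group on the migrating carbon might hold a stabilising contact to the carbonyl oxygen in its reactant, and that loosening this contact should add to that member's barrier. Both effects were expected to be small in a neutral shift.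

Before any energy can be weighed, its convention has to be known: unless something else is named, an energy here is an electronic energy at B3LYP-D3/TZVP in the gas phase, and a barrier is counted from the reactant as the data set optimised it on its own. The energies are the RGD1 data set's own, at B3LYP-D3/TZVP; the set assigned each saddle point to its reaction with a trained classifier and reports no path followed from any of them at a DFT level; bond orders and charges are ours, at B3LYP-D3(BJ)/def2-SVP on the data set's geometries.

Which member has the barrier that the calculation puts below the other? On that question, the blind forecast that the amino member would have the lower barrier holds: the barrier in electronic energy at B3LYP-D3/TZVP in the gas phase (above the reactant as the data set optimised it on its own) for the amino member, 68.6 kcal/mol, is lower than that for the hydroxy member, 74.0 kcal/mol. How wide is the gap? The calculation says that the barrier in electronic energy at B3LYP-D3/TZVP in the gas phase (above the reactant as the data set optimised it on its own) of the hydroxy member lies 5.4 kcal/mol above that of the amino member. On the size of the gap, the blind forecast of 2.5 kcal/mol for the gap by which the amino member would lie below the other, both barriers taken in electronic energy at B3LYP-D3/TZVP in the gas phase (above the reactant as the data set optimised it on its own), came out 2.9 kcal/mol too small.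

Where do the two steps come out in energy? According to the calculation, the reaction energy in electronic energy at B3LYP-D3/TZVP in the gas phase (between the molecules of the two sides, each as the data set optimised it on its own) for the hydroxy member, 14.4 kcal/mol, is higher than that for the amino member, 11.5 kcal/mol. On the position of the saddle point, the transition state is central in both members.

The next question is about charge, and a charge needs a definition: the bond orders are of Wiberg's kind, in the IAO basis and the charges are IAO charges, at B3LYP-D3(BJ)/def2-SVP on the data set's geometries. What sits on C3 at the saddle point? The calculation finds that the charge on C3 at the transition state of the hydroxy member, -0.17 e, is more positive than that at the transition state of the amino member, -0.31 e. Both charges are negative, so by this measure the forecaster's guess that the migrating carbon would carry some positive charge does not hold. For the neighbouring reacting atoms, the two members are about the same in the charge on C1 and the charge on C9, all at the transition state.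

The next thing to ask about is the new bond, C3-C9. The geometries show that C3-C9 at the transition state of the hydroxy member, 2.21 Å, is shorter than that bond at the transition state of the amino member, 2.25 Å. Then the bond that breaks: C3-C1 at the transition state of the amino member, 2.10 Å, is longer than that bond at the transition state of the hydroxy member, 1.95 Å. Within each saddle point, C3-C9 at the transition state of the hydroxy member, 2.21 Å, is longer than C3-C1, 1.95 Å, and C3-C1 at the transition state of the amino member, 2.10 Å, is shorter than C3-C9, 2.25 Å.

Does the C3-C1 distance at the transition state go along with the barrier in this pair? In this pair the lower barrier in electronic energy at B3LYP-D3/TZVP in the gas phase goes with the longer C3-C1 distance at the transition state.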